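Start with me at the reactant end of the path, where every bond stands as drawn. The step in front of you is `CN1[CH2:4][CH:6]=[C:1](c2cccc(Cl)c2)[CH2:7]1>>Cn1[cH:4][cH:6][c:1](-c2cccc(Cl)c2)[cH:7]1.[H][H]`. As drawn, from left to right, this step is a loss of dihydrogen from a five-membered ring (a 1,4-elimination across the ring).

Walk round the ring of `CN1[CH2:4][CH:6]=[C:1](c2cccc(Cl)c2)[CH2:7]1` with me. How many atoms does it hold? Five: the ring nitrogen, C4, C6, C1 and C7. What hangs on them? The nitrogen carries a methyl group, and C1 carries the chlorophenyl group. C6 and C1 share the double bond of the ring. Which carbons hold the hydrogens that leave? C4 holds H4 and C7 holds H7, and each of these two carbons is a methylene carbon bonded to the ring nitrogen. Now read the right-hand side. The ring of `Cn1[cH:4][cH:6][c:1](-c2cccc(Cl)c2)[cH:7]1` also has five atoms, the methyl group and the chlorophenyl group stand where they stood, and C4 and C7 each keep one hydrogen. Beside it stands `[H][H]`, made of H4 and H7 alone.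

Before we go on, one word of language: by bond order is meant the Wiberg bond order in the IAO basis. What must happen, then? Two bonds break, H4-C4 and C7-H7, and one new bond forms, H4-H7. Inside the ring, C4-C6 rises to a double bond, C1-C7 rises to a double bond, and C6-C1 drops to a single bond. Notice what that asks of the two hydrogens: H4 and H7 start on two different carbons, and they end up bonded to each other. Two questions are open. Where on the path does the transition state lie? And do the bonds change together or one after the other? Let us follow the path and take them in turn.

Begin with the position. The transition state lies at 35% of the stretch of the path in which the bonds change. How does that look in terms of the bonds? Judged by how far the bond changes have come, the transition state is central.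

Now we need energies, and what follows is electronic energy at B3LYP-D3(BJ)/def2-SVP in the gas phase wherever nothing else is named, with each barrier counted from the minimum at the reactant end of the path. Go to the saddle point and put your eye on the three bonds around H4 and H7: at 35% of the stretch of the path in which the bonds change the electronic energy at B3LYP-D3(BJ)/def2-SVP in the gas phase is 45.7 kcal/mol above the minimum at the reactant end of the path, with H4-H7 at 1.12 Å (bond order 0.39), H4-C4 at 1.51 Å (0.47), C7-H7 at 1.49 Å (0.49). How high is that climb? For the climb you get a barrier in electronic energy above the minimum at the reactant end of the path at B3LYP-D3(BJ)/def2-SVP in the gas phase that comes to 45.7 kcal/mol. Beside that stands a barrier in electronic energy above the minimum at the reactant end of the path at ωB97M-V/def2-TZVP//B3LYP-D3(BJ)/def2-SVP in the gas phase that comes to 47.9 kcal/mol.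

Now the second question. Do the bonds change together or one after the other? Along the path H4-C4 and C7-H7 change together, and along the path H4-C4 and H4-H7 change together. What about the two bonds that break, at the saddle point itself? H4-C4 and C7-H7 are about equally far along at the transition state. And how many stages does the path have? Along the path the bonds change in one stage.

Now go on beyond the saddle point along the path. Keep your eye on the same three bonds, and ask how H4 and H7 stand there: at 76% of the stretch of the path in which the bonds change the electronic energy at B3LYP-D3(BJ)/def2-SVP in the gas phase is 25.1 kcal/mol above the minimum at the reactant end of the path, with H4-H7 at 0.78 Å (bond order 0.87), H4-C4 at 1.95 Å (0.09), C7-H7 at 1.92 Å (0.09). At 76% of that stretch the path is not yet at its end: the energy there lies 22.1 kcal/mol above the minimum at the product end of the path. The calculation gives a reaction energy of 3.0 kcal/mol in electronic energy between the minima at the two ends of the path at B3LYP-D3(BJ)/def2-SVP in the gas phase.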